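`CS(=O)(=O)[N:6]=[N+:7]=[N-:1].c1cc(C[C:2]#[CH:4])co1`

I have to make two bonds: N6-C4 and N1-C2. The step as drawn is `CS(=O)(=O)[N:6]=[N+:7]=[N-:1].c1cc(C[C:2]#[CH:4])co1>>CS(=O)(=O)[n:6]1[n:7][n:1][c:2](Cc2ccoc2)[cH:4]1`. No bond is drawn as breaking. The step drawn here, read from left to right, is a 1,3-dipolar cycloaddition of an azide to an alkyne.

I read the partners atom by atom. The azide is a chain of three nitrogens. N6 carries the methylsulfonyl group, N7 stands in the middle, and N1 is the free end. The alkyne has two carbons joined by a triple bond. C4 is the terminal carbon and carries the hydrogen. C2 carries the methylene group, and that methylene links to the furan ring. So N6 must reach C4, and N1 must reach C2. N7 stays bonded to both of its neighbours. The drawn product has a five-membered ring of three nitrogens and two carbons. The sulfonyl group stays on N6 there, and the methylene stays on C2. The furan ring is drawn alike on both sides. I now have the atoms to watch, and I commit to them: N6 and C4 on one side, N1 and C2 on the other.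

Now I follow the path. What follows is electronic energy at B3LYP-D3(BJ)/def2-SVP in the gas phase, with each barrier counted from the complex of the two partners, wherever nothing else is named. By bond order is meant the Wiberg bond order in the IAO basis. I look at N6-C4 and N1-C2. Once 25% of the stretch of the path in which the bonds change lies behind, the electronic energy at B3LYP-D3(BJ)/def2-SVP in the gas phase has come to 23.2 kcal/mol above the complex of the two partners; N6-C4 measures 2.23 Å (bond order 0.23), N1-C2 measures 2.24 Å (0.25).

Where does the transition state lie? The transition state lies at 29% of the stretch of the path in which the bonds change. The climb to that saddle point at N6-C4 and N1-C2 comes out as a 23.4 kcal/mol barrier in electronic energy above the complex of the two partners at B3LYP-D3(BJ)/def2-SVP in the gas phase. Beside it stands a 25.2 kcal/mol barrier in electronic energy above the complex of the two partners at ωB97M-V/def2-TZVP//B3LYP-D3(BJ)/def2-SVP in the gas phase.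

How far have the two new bonds come by then? The two forming bonds have made 22% of their change in bond order at the transition state, on average: by that measure (under 40% early, over 60% late) it is early; where it lies on the way, in per cent of the stretch, is another measure. Which of them has come further? N1-C2 and N6-C4 are about equally far along at the transition state. Do N6-C4 and N1-C2 change together or one after the other? Along the path N1-C2 and N6-C4 change together. Along the path the bonds change in one stage. I check each of N6-C4 and N1-C2 on its own. N6-C4 has made half of its change by 53% of the stretch of the path in which the bonds change, and N1-C2 has made half of its change by 53% of that stretch.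

I look again at N6-C4 and N1-C2. Once 96% of the stretch of the path in which the bonds change lies behind, the electronic energy at B3LYP-D3(BJ)/def2-SVP in the gas phase has come to 39.1 kcal/mol below the complex of the two partners; N6-C4 measures 1.44 Å (bond order 1.15), N1-C2 measures 1.42 Å (1.22). The point at 96% of that stretch is not the path's end: its energy stands 20.6 kcal/mol above the minimum at the product end of the path. I end with a reaction energy of -59.7 kcal/mol in electronic energy between the minima at the two ends of the path at B3LYP-D3(BJ)/def2-SVP in the gas phase.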